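Question: for the addition of `[H]/N=[C:5](/C)[OH:1]` to `C[CH:8]=[C:9](O)O`, giving `[H]/N=[C:5](\C)[C:9](O)(O)[C@H:8](C)[OH:1]`, how high is the barrier, how long are the forming bonds at the saddle point, and what does the transition state look like?

The forecaster thought at once of a sigma bond being added across a double bond. It reasoned that such an insertion through a small ring of reacting atoms should be geometrically and electronically unfavourable. A costly climb was therefore expected. The forecaster argued further that the polarity of the two partners would work against the step. In the forecaster's view the two hydroxyl groups on C9 should push electron density toward C8, so that C8 would be the nucleophilic carbon. The forecaster reasoned that the electrophilic carbon C5 would nonetheless have to bond to C9, and that the oxygen O1 would have to bond to C8. This mismatch was expected to add to the barrier. The forecaster thought that contacts among the hydroxyl groups and the nitrogen might give some of it back, but it expected this to change nothing essential.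

On the geometry, the forecaster reasoned that the hydroxyl group would have to leave C5 substantially before attaching to C8, so it expected a long contact between O1 and C8. The forecaster pictured C5 as taking on nitrilium character while the hydroxyl group departs, so that C5 should draw electron density from the double bond. For this reason the carbon-carbon contact was expected to be the tighter of the two forming bonds. With one forming bond advanced, the other less so and the breaking bond stretched, the forecaster judged that the transition state would be central.

What the drawn structures themselves say comes next. C5-C9 forms, O1-C8 forms and C5-O1 breaks. C9-C8 drops to a single bond. The reacting atoms C5, O1, C8 and C9 make up a ring of four atoms at the transition state, and the product side is one molecule.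

The RGD1 data set gives the saddle point and the energies: electronic energies at B3LYP-D3/TZVP in the gas phase, each side as the set optimised it, each molecule on its own. Ours, on the set's geometries, are the bond orders (Wiberg, IAO basis) and the IAO charges, at B3LYP-D3(BJ)/def2-SVP. The set assigned the saddle point to this reaction with a trained classifier, and it reports no path followed from it at a DFT level.

The answer begins with the carbon-carbon bond, for which the optimised saddle point has a C5-C9 distance of 1.78 Å at the transition state. The forecast of 1.85 Å for C5-C9 was 0.07 Å too long, which counts as a hit. The migrating oxygen is taken next, and the same structure shows an O1-C8 distance of 2.00 Å. On this second contact: the forecast of 2.00 Å for O1-C8 was exactly right, which counts as a hit. The bond that breaks completes the ring, and C5-O1 at the transition state, 1.58 Å, is shorter than O1-C8, 2.00 Å.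

Bond orders say how much of each change is present in this one picture. The analysis finds C5-C9 with a bond order of 0.62 at the transition state and O1-C8 with a bond order of 0.34. Expressed as shares, C5-C9 has made 66% of its change in bond order, and O1-C8 has made 36% of its change in bond order. For the breaking bond, C5-O1 has made 34% of its change in bond order. The hydroxyl group's departure from C5 is thus less advanced, relative to its attachment to C8, than the forecaster expected. The former double bond appears as C9-C8 with a bond order of 1.14. Over the whole set, the three forming and breaking bonds have made 45% of their change in bond order on average. As to the look of the saddle point, the blind forecast that the transition state would be central holds: the transition state is central.

The energies close the answer. The two sides differ by a -13.8 kcal/mol reaction energy. For the back reaction the calculation has a 77.0 kcal/mol reverse barrier above the product. In the forward direction the data set gives a 63.2 kcal/mol barrier above the separate reactants. The blind forecast of 75.0 kcal/mol for the barrier was 11.8 kcal/mol too high.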